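`FC(F)(F)[C:6]1=[C:7](C(F)(F)F)[C@:8]2(C3CC3)O[C@H:5]1[CH:2]=[CH:1]2>>FC(F)(F)[c:6]1[c:7](C(F)(F)F)[c:8](C2CC2)o[cH:5]1.[CH:1]#[CH:2]`

`Fc1cccc([C@:8]23O[C@H:5]([CH:2]=[CH:1]2)[C:6](C(F)(F)F)=[C:7]3C(F)(F)F)c1>>Fc1cccc(-[c:8]2o[cH:5][c:6](C(F)(F)F)[c:7]2C(F)(F)F)c1.[CH:1]#[CH:2]`

Each of the two reactions drawn here, read from left to right, is a retro-Diels-Alder loss of an alkyne from a 7-oxanorbornadiene to a furan.

What stays the same in both reactions is the bicyclic core and the way it comes apart. The core is a six-membered carbon ring spanned by one oxygen. That oxygen links the two bridgehead carbons, C5 and C8, and C5 carries one hydrogen in both the cyclopropyl member and the 3-fluorophenyl member. Two carbon bridges also run between the bridgeheads. One is the double bond C7-C6, with a trifluoromethyl group on each of its carbons. The other is the double bond C2-C1, with one hydrogen on each carbon.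

Two bonds break, C8-C1 and C5-C2, and the C2-C1 unit leaves the core. No new bond forms between atoms that start apart. C2-C1 goes from a double bond to the triple bond of acetylene. In the ring that stays, C8-C7 rises to a double bond, C6-C5 rises to a double bond, and C7-C6 drops to a single bond.

The one group that is changed sits on C8: a cyclopropyl ring in the cyclopropyl member, a 3-fluorophenyl ring in the 3-fluorophenyl member. C8 is one end of the breaking bond C8-C1, so the group stands directly on a reacting atom. The fluorine is meta to the ring's bond to C8.

Each member gives acetylene and a furan. The furan keeps the oxygen between C5 and C8, the hydrogen on C5, a trifluoromethyl group on each of C6 and C7, and the changed group on C8.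

The geometries come from the gas phase for both media; the two barriers have the same kind of zero: the reactant at its lowest located minimum; at 1.0 kcal/mol or less a gap counts as too close to call; the numbers compared are electronic energies at B3LYP-D3(BJ)/def2-SVP. In the gas phase the barrier is 35.4 kcal/mol for the cyclopropyl member and 34.0 kcal/mol for the 3-fluorophenyl member; the 3-fluorophenyl member's is the lower by 1.4 kcal/mol. The cyclopropyl member's barrier stands at 35.2 kcal/mol and the 3-fluorophenyl member's at 34.1 kcal/mol in a conductor-like polarizable continuum model of toluene; between the two lies a gap of 1.1 kcal/mol, the 3-fluorophenyl member being the lower. The barriers move by -0.2 kcal/mol for the cyclopropyl member and by +0.1 kcal/mol for the 3-fluorophenyl member between the gas phase and the conductor-like model of toluene; the gap between the two, counted as the 3-fluorophenyl member's barrier less the cyclopropyl member's, changes from -1.4 kcal/mol to -1.1 kcal/mol, by 0.3 kcal/mol. Among 202 counted pairs that 157 reactions of the class form, barriers move by 0.1 kcal/mol in the median, gaps by 0.1 kcal/mol, each taken without its sign; in eight of ten pairs the gap moves by 0.2 kcal/mol at most; counted over the 95 pairs whose gap is called in the gas phase: the same order in the conductor-like model of toluene in 93, the other order in none, too close to call in 2; this pair is among those counted. Should a further pair of this class come up, the gap in the conductor-like model of toluene is usually found within 0.2 kcal/mol of the gap in the gas phase; a barrier by itself moves by 0.1 kcal/mol in the median, no further than a gap (0.1 kcal/mol); these numbers are on the change of medium alone, not on how true the continuum model is. With 0.3 kcal/mol, the move of this pair's gap lies beyond the allowance of 0.2 kcal/mol; the order of the two holds, with the 3-fluorophenyl member the lower in the gas phase as in the conductor-like model of toluene.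

How often such an estimate holds was counted on some computed cases of the class; for further cases it may hold less often.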